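The same two molecules enter both paths. One is `COC(=O)[C:2](C)=[N+:5]=[N-:1]`, in which C2 bears a methyl group and the ester group and is joined through N5 to the terminal atom N1. The other is `C[C:4]#[C:7]CO`, whose triple bond C4-C7 carries a methyl group on C4 and a hydroxymethyl group on C7. What differs between the paths is which end of that triple bond goes to which end of the chain C2, N5, N1.

Path 1 is drawn `COC(=O)[C:2](C)=[N+:5]=[N-:1].C[C:4]#[C:7]CO>>COC(=O)[C@:2]1(C)[N:5]=[N:1][C:7](CO)=[C:4]1C`. Here C2-C4 forms and N1-C7 forms, and the carbon bearing the hydroxymethyl group ends up bonded to N1. Path 2 is drawn `COC(=O)[C:2](C)=[N+:5]=[N-:1].C[C:4]#[C:7]CO>>COC(=O)[C@:2]1(C)[N:5]=[N:1][C:4](C)=[C:7]1CO`. Here C2-C7 forms and N1-C4 forms, and the same carbon ends up bonded to C2. Each path thus makes two new bonds, and each closes a ring of five atoms. On either path C2-N5 drops to a single bond, and C4-C7 goes from a triple bond in the drawing to a double bond. The two paths share their atoms and their kinds of bond, and they part only in the pairing of the ends.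

That pairing leaves several questions open. Where along its path does each transition state stand? How high is each barrier? Do the forming bonds and the atoms at the ends of the chain tell the two transition states apart? And what of the carbons C4 and C7, which exchange their partners between the paths?

For the measures of bond change and charge used below, the charges are IAO charges and the bond orders are of Wiberg's kind, in the IAO basis, at B3LYP-D3(BJ)/def2-SVP. As for where each saddle point stands on its path, the transition state is early in both paths.

The heights come next, and unless the sentence names something else, read every energy as electronic energy at ωB97M-V/def2-TZVP on geometries from B3LYP-D3(BJ)/def2-SVP in the gas phase and every barrier as measured from the separated molecules. Path by path, the barrier in electronic energy above the separated molecules at ωB97M-V/def2-TZVP//B3LYP-D3(BJ)/def2-SVP in the gas phase on path 2, 18.2 kcal/mol, and that on path 1, 17.9 kcal/mol, are about the same. Expressed as a gap, the barrier in electronic energy above the separated molecules at ωB97M-V/def2-TZVP//B3LYP-D3(BJ)/def2-SVP in the gas phase of path 1 and that of path 2 lie 0.3 kcal/mol apart, which counts as about the same. For the verdict on these two barriers, path 1 and path 2 lie too close to name a winner.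

The transition states can now be set side by side, and in the calculation the two paths are about the same in the mean share of their change in bond order that the two forming bonds have made, the charge on C2, the charge on N1 and the synchronicity, all at the transition state. The atoms that remain to be compared are the two carbons of the former triple bond. Where C4 meets C2 and C7 meets N1, the calculation places -0.06 e on C4 at the transition state of path 1 and -0.09 e on C7. Where C4 meets N1 and C7 meets C2, the saddle point carries -0.06 e on C4 at the transition state of path 2 and -0.11 e on C7.

The two paths end in different ring compounds, `COC(=O)[C@]1(C)N=NC(CO)=C1C` and `COC(=O)[C@]1(C)N=NC(C)=C1CO`. For these two products, the reaction energy in electronic energy between the separate, relaxed molecules of the two sides at ωB97M-V/def2-TZVP//B3LYP-D3(BJ)/def2-SVP in the gas phase on path 1, -50.8 kcal/mol, is higher than that on path 2, -51.9 kcal/mol.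

On the method that supplied the geometries, the barrier in electronic energy above the separated molecules at B3LYP-D3(BJ)/def2-SVP in the gas phase on path 2, 14.1 kcal/mol, and that on path 1, 13.2 kcal/mol, are about the same.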